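How high is the barrier of the step `[N-:8]=[N+:3]=[O:1].COC[C:5](C)=[CH2:2]>>COC[C@:5]1(C)[N:8]=[N:3][O:1][CH2:2]1`, and what does that figure depend on? C5 carries a methyl group and a methoxymethyl group, while C2 is a bare methylene end. O1 and N8 are the two ends of the dipole, both bonded to N3. O1-C2 forms and N8-C5 forms, so a ring of five atoms closes. C2-C5 drops to a single bond, and so does O1-N3.

The step drawn here, read from left to right, is a 1,3-dipolar cycloaddition of nitrous oxide to an alkene.

From the structures one would expect nitrous oxide to be a reluctant dipole. The forecaster reasoned that it was linear and strongly stabilised, with frontier orbitals poorly matched to a simple alkene. The methyl and methoxymethyl groups on C5 should raise the electron density of the alkene mildly. The two substituents on C5 should also partly offset that benefit. The forecaster expected a barrier only a little below that of an unsubstituted alkene. The forecaster reasoned that two new sigma bonds would replace one pi bond of the alkene and one of the dipole. It expected the weak nitrogen-oxygen single bond, the azo linkage and the lost stabilisation of the dipole to keep the step only moderately downhill.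

What follows is electronic energy at ωB97M-V/def2-TZVP on geometries from B3LYP-D3(BJ)/def2-SVP in the gas phase, with each barrier counted from the separated molecules, wherever nothing else is named. The step has to clear a barrier that comes to 29.7 kcal/mol in electronic energy above the separated molecules at ωB97M-V/def2-TZVP//B3LYP-D3(BJ)/def2-SVP in the gas phase. The blind forecast of 32.0 kcal/mol for the barrier in electronic energy above the separated molecules at ωB97M-V/def2-TZVP//B3LYP-D3(BJ)/def2-SVP in the gas phase turned out 2.3 kcal/mol too high.

Counted from the complex of the two partners the barrier in electronic energy at B3LYP-D3(BJ)/def2-SVP in the gas phase is 3.6 kcal/mol higher than counted from the separated molecules. Keep basis-set superposition in mind: with a double-zeta basis, partners that sit close use each other's basis functions, so the complex and the saddle point both come out a few kcal/mol too low relative to the separated molecules. The next figure belongs to the level of the main barrier. The same complex serves as the zero of a barrier that comes to 32.1 kcal/mol in electronic energy above the complex of the two partners at ωB97M-V/def2-TZVP//B3LYP-D3(BJ)/def2-SVP in the gas phase.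

Now the level of theory changes while the structures stay. Keeping the structures of the saddle point and of the minima on both sides as B3LYP-D3(BJ)/def2-SVP gave them, the barrier in electronic energy above the separated molecules in the gas phase is 24.3 kcal/mol at B3LYP-D3(BJ)/def2-SVP, 22.0 kcal/mol at B3LYP-D3(BJ)/6-31G(d), 24.7 kcal/mol at PBE0-D3(BJ)/def2-SVP, 28.8 kcal/mol at ωB97X-D/def2-SVP and 29.7 kcal/mol at ωB97M-V/def2-TZVP. Taken singly against the geometry's own level, in electronic energy in the gas phase, the change from B3LYP-D3(BJ)/def2-SVP to B3LYP-D3(BJ)/6-31G(d)//B3LYP-D3(BJ)/def2-SVP lowers the barrier, counted from the separated molecules, by 2.3 kcal/mol. Next, in electronic energy in the gas phase, the change from B3LYP-D3(BJ)/def2-SVP to PBE0-D3(BJ)/def2-SVP//B3LYP-D3(BJ)/def2-SVP moves the barrier, counted from the separated molecules, by 0.4 kcal/mol: the two values count as about the same. Last, in electronic energy in the gas phase, the change from B3LYP-D3(BJ)/def2-SVP to ωB97X-D/def2-SVP//B3LYP-D3(BJ)/def2-SVP raises the barrier, counted from the separated molecules, by 4.5 kcal/mol.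

The step delivers a -12.8 kcal/mol reaction energy in electronic energy between the separate, relaxed molecules of the two sides at ωB97M-V/def2-TZVP//B3LYP-D3(BJ)/def2-SVP in the gas phase. The blind forecast of -18.0 kcal/mol for the reaction energy in electronic energy between the separate, relaxed molecules of the two sides at ωB97M-V/def2-TZVP//B3LYP-D3(BJ)/def2-SVP in the gas phase turned out 5.2 kcal/mol too low. The path ends on a -8.3 kcal/mol reaction energy in electronic energy between the minima at the two ends of the path at ωB97M-V/def2-TZVP//B3LYP-D3(BJ)/def2-SVP in the gas phase. The same two minima give a -2.8 kcal/mol reaction energy in electronic energy between the minima at the two ends of the path at B3LYP-D3(BJ)/def2-SVP in the gas phase.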